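Note to self, structures first. In `C[C:9](=N)[CH3:7]` the carbon C9 bears a double bond to a nitrogen with one hydrogen on it, an unlabelled methyl group, and the methyl carbon C7 with its three hydrogens. In `O[OH:6]` the oxygen O6 bears H6 and is joined to a second oxygen, which has a hydrogen of its own. Neither molecule carries a formal charge. The step as drawn is `C[C:9](=N)[CH3:7].O[OH:6]>>[H]/N=[C:9](\C)[O:6]O.[CH4:7]`. In this step, as in every member of its class, a carbon-hydrogen bond forms, a carbon-oxygen bond forms, a carbon-carbon bond breaks and a hydrogen-oxygen bond breaks; the members are steps that start from two molecules, all from a public data set and recomputed here. Membership goes by the changing bonds and by which of them share an atom, not by what else the molecules bear; the largest member has 10 non-hydrogen atoms. Start with the two bonds that break in this step. C7-C9 breaks, which takes the methyl carbon C7 off C9; O6-H6 breaks, which takes H6 off O6. The two new bonds pair those four atoms the other way round: C7-H6 forms on the methyl carbon, C9-O6 forms on the carbon that carries the nitrogen. At the saddle point the reacting atoms C7, C9, O6 and H6 form a ring of four atoms. New in `[H]/N=[C:9](\C)[O:6]O` is C9-O6: C9 now bears O6 where C7 stood, and O6 now links C9 to the oxygen with the hydrogen. The other product, `[CH4:7]`, is methane, C7 with four hydrogens, the former H6 among them. Electronic energies in the gas phase, barriers from the separated molecules; both levels on geometries from B3LYP-D3(BJ)/def2-SVP. This step's barrier reads 73.3 kcal/mol at B3LYP/def2-SVP and 69.5 kcal/mol at B3LYP-D3(BJ)/def2-SVP, a move by -3.8 kcal/mol. That move has a median of -4.2 kcal/mol in its class (69 steps computed alike) and runs from -5.2 kcal/mol to -3.4 kcal/mol in eight of ten: this step lies inside that span. Take the barrier at B3LYP/def2-SVP of a next step computed alike and add the median of its class; the barrier at B3LYP-D3(BJ)/def2-SVP should lie within 1.0 kcal/mol of that: in the class itself that held for eight of ten or more of the steps. With nothing added this step's barriers at B3LYP/def2-SVP and at B3LYP-D3(BJ)/def2-SVP lie 3.8 kcal/mol apart; once the median is added the distance is 0.4 kcal/mol (the sum: 69.1 kcal/mol): within the allowance. This step belongs to the 69 steps counted.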